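`CC(C)(C)[C:5]1=[CH:2][CH:9]=[CH:1][CH2:10][S:3](=O)(=O)[CH2:4]1`

What sits at the reacting atoms in this case? Sulfur S3 carries two oxygens, and its bonds to carbon run to the methylene carbons C10 and C4; next to C4 stands C5, which bears a tert-butyl group. Here is the step as drawn: `CC(C)(C)[C:5]1=[CH:2][CH:9]=[CH:1][CH2:10][S:3](=O)(=O)[CH2:4]1>>CC(C)(C)[C:5](/[CH:2]=[CH:9]\[CH:1]=[CH2:10])=[CH2:4].O=[S:3]=O`. The step drawn here, read from left to right, is a cheletropic loss of sulfur dioxide from a 2,7-dihydrothiepine 1,1-dioxide to a hexa-1,3,5-triene whose middle double bond is cis along the chain. What do you have on the left? One molecule, `CC(C)(C)[C:5]1=[CH:2][CH:9]=[CH:1][CH2:10][S:3](=O)(=O)[CH2:4]1`, a seven-membered ring of six carbons and one sulfur, with two double bonds in the ring. And on the right? Two molecules: the open-chain triene `[CH2:10]=[CH:1]/[CH:9]=[CH:2]\[C:5](=[CH2:4])C(C)(C)C` and sulfur dioxide, `O=[S:3]=O`. Which bonds are gone? C10-S3 and C4-S3 break, and S3 departs with its two oxygens. Which bonds are new? You will find no pair of atoms joined on the right that was unjoined on the left; the change among the carbons is one of bond order. C10-C1 rises to a double bond. C5-C4 rises to a double bond. C9-C2 rises to a double bond as well, and it is the middle double bond of the chain. C1-C9 drops to a single bond. C2-C5 drops to a single bond. And the substituents on the chain? C5 is the one carbon there with a group other than hydrogen, and C10 and C4 are the two methylene ends. Both reaction energies are differences between the separate, relaxed molecules of the two sides, product side less reactant side; the level is B3LYP-D3(BJ)/def2-SVP in the gas phase, for geometries and harmonic frequencies too; the class is one in which one molecule becomes two; free energies are for ideal gases at 298.15 K, each species at 1 atm. In electronic energy the reaction energy is 17.6 kcal/mol, in free energy -0.9 kcal/mol: this step's correction comes to -18.5 kcal/mol. -15.5 kcal/mol is the entropy term by itself: splitting one molecule into two trades vibration for translation and rotation; the remaining -3.0 kcal/mol of the correction comes from zero-point energy and thermal enthalpy. Whatever the class, over 8,144 computed steps in which one molecule becomes two, the largest with 24 non-hydrogen atoms, -15.1 kcal/mol is the median correction, and from -17.1 kcal/mol to -13.3 kcal/mol lie four in five; a step of an unknown class can go by this: take 15.1 kcal/mol off its electronic reaction energy, give or take 2.0 kcal/mol. The margin is too narrow for some kinds of splitting, though, which take off about 18 kcal/mol. Narrowed to this class (137 counted steps) the median correction is -18.0 kcal/mol and four in five fall between -18.7 kcal/mol and -17.6 kcal/mol; the step told here stands inside that range. The class's rule gives a further step's reaction energy in free energy as its electronic reaction energy less 18.0 kcal/mol, give or take 0.7 kcal/mol, as far as that range reaches from the median; neither margin says how accurate a reaction energy is at this level: each measures the spread of the correction. This step by the coarser rule: 2.5 kcal/mol, against -0.9 kcal/mol from the calculation, a gap of 3.4 kcal/mol, outside that rule's margin of 2.0 kcal/mol. By the class's median, 17.6 kcal/mol less 18.0 kcal/mol, the estimate for this step is -0.4 kcal/mol: a gap of 0.5 kcal/mol to the computed -0.9 kcal/mol, inside the class's margin of 0.7 kcal/mol; of the two the class's rule lands nearer. With the geometries unchanged, a better level, ωB97M-V/def2-TZVP, gives this step an electronic reaction energy of +23.6 kcal/mol. In free energy that makes +5.1 kcal/mol, which is uphill, not downhill.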